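How far does the barrier of this reaction change from one level of theory to another: `CCC(=O)[C:6]#[N+:4][S-:9].COC(=O)[C:1]#[C:5]C(F)(F)F>>CCC(=O)[c:6]1[n:4][s:9][c:1](C(=O)OC)[c:5]1C(F)(F)F`?

Good question, and we can take it one piece at a time. Two bonds have to be made, C6-C5 and S9-C1, and no bond breaks outright. In `CCC(=O)[C:6]#[N+:4][S-:9]`, C6 carries the propanoyl group and is joined by a triple bond to N4, which carries S9. In `COC(=O)[C:1]#[C:5]C(F)(F)F`, C1 carries the ester group, C5 carries the trifluoromethyl group, and a triple bond joins the two carbons. C6-N4 and C5-C1 are drawn as triple bonds on the left, and on the right both stand in the ring of `CCC(=O)[c:6]1[n:4][s:9][c:1](C(=O)OC)[c:5]1C(F)(F)F`. That ring has five atoms: C6, N4, S9, C1 and C5. As drawn, from left to right, this step is a 1,3-dipolar cycloaddition of a nitrile sulfide to an alkyne.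

A barrier is always a barrier at some level, and the place to begin is the level of the geometry. The saddle point and the minima on both sides were optimised at B3LYP-D3(BJ)/def2-SVP, and every other level here is a single point on those geometries. What does each of the other levels do to the barrier of this step? And how high is the barrier at each of them? What follows is electronic energy at B3LYP-D3(BJ)/def2-SVP in the gas phase wherever nothing else is named, with each barrier counted from the separated molecules.

Let us take the shifts before the barriers themselves. Start with a change of basis set alone: going from B3LYP-D3(BJ)/def2-SVP to B3LYP-D3(BJ)/6-31G(d)//B3LYP-D3(BJ)/def2-SVP, in electronic energy in the gas phase, moves the barrier, counted from the separated molecules, by 0.2 kcal/mol, which counts as about the same. Now for a second functional: going from B3LYP-D3(BJ)/def2-SVP to M06-2X/6-311+G(d,p)//B3LYP-D3(BJ)/def2-SVP, in electronic energy in the gas phase, raises the barrier, counted from the separated molecules, by 2.7 kcal/mol. Keeping that functional and taking its other basis set, going from B3LYP-D3(BJ)/def2-SVP to M06-2X/def2-TZVP//B3LYP-D3(BJ)/def2-SVP, in electronic energy in the gas phase, raises the barrier, counted from the separated molecules, by 4.5 kcal/mol. The remaining single point brings in a third functional: going from B3LYP-D3(BJ)/def2-SVP to PBE0-D3(BJ)/def2-TZVP//B3LYP-D3(BJ)/def2-SVP, in electronic energy in the gas phase, raises the barrier, counted from the separated molecules, by 2.8 kcal/mol.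

And the barriers themselves, beginning with the geometry's own level? On the geometries optimised at B3LYP-D3(BJ)/def2-SVP, the saddle point's and those of the minima on both sides, the barrier in electronic energy above the separated molecules in the gas phase comes to 2.7 kcal/mol at B3LYP-D3(BJ)/def2-SVP, 2.5 kcal/mol at B3LYP-D3(BJ)/6-31G(d), 5.4 kcal/mol at M06-2X/6-311+G(d,p), 7.2 kcal/mol at M06-2X/def2-TZVP and 5.5 kcal/mol at PBE0-D3(BJ)/def2-TZVP.

Now the reaction energies, in the same order of levels. From the two separate molecules to `CCC(=O)c1nsc(C(=O)OC)c1C(F)(F)F`, the calculation has a -87.1 kcal/mol reaction energy in electronic energy between the separate, relaxed molecules of the two sides at B3LYP-D3(BJ)/def2-SVP in the gas phase. Beside it stands a -87.7 kcal/mol reaction energy in electronic energy between the separate, relaxed molecules of the two sides at B3LYP-D3(BJ)/6-31G(d)//B3LYP-D3(BJ)/def2-SVP in the gas phase. Then comes a -89.4 kcal/mol reaction energy in electronic energy between the separate, relaxed molecules of the two sides at M06-2X/6-311+G(d,p)//B3LYP-D3(BJ)/def2-SVP in the gas phase. After that comes a -89.1 kcal/mol reaction energy in electronic energy between the separate, relaxed molecules of the two sides at M06-2X/def2-TZVP//B3LYP-D3(BJ)/def2-SVP in the gas phase. The last of them is a -94.9 kcal/mol reaction energy in electronic energy between the separate, relaxed molecules of the two sides at PBE0-D3(BJ)/def2-TZVP//B3LYP-D3(BJ)/def2-SVP in the gas phase.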